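Start with the step as drawn, since that is all anyone has at the outset: `C[C:1]#[N+:10][C-:5](c1ccc(Br)cc1)/[CH:3]=[C:9](/C)[CH3:2]>>C/[CH:1]=[N:10]/[C:5](c1ccc(Br)cc1)=[CH:3]\[C:9](C)=[CH2:2]`. What sits on the reacting atoms? C1 carries a methyl group and a triple bond to N10, and N10 bears the positive charge. C5, bonded to N10, bears the negative charge, a bromophenyl ring and the vinyl carbon C3. C3 is double-bonded to C9, and C9 carries two methyl groups. One of these is C2, the carbon that holds H2. Counting along C2, C9, C3, C5, N10 and C1 gives a chain of six atoms, so H2 leaves one end of the chain and arrives at the other.

The step drawn here, read from left to right, is a [1,6] shift of hydrogen from a methyl group, cis to the dipole on the far carbon of the vinyl group, to the nitrile carbon of a C-vinyl nitrile ylide, giving a 2-azatriene.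

What must change for that to happen? H2-C1 forms and H2-C2 breaks. Along the chain, C2-C9 rises to a double bond, C3-C5 rises to a double bond, C9-C3 drops to a single bond, and C1-N10 drops from a triple to a double bond. The drawing stops there. It carries no energy, so two questions stay open. How high is the saddle point between these structures? And how much does that height depend on the level used to ask?

The saddle point and the minima on both sides were optimised at B3LYP-D3(BJ)/def2-SVP, and each other level is a single point on those geometries. Unless something else is named, barriers are counted from the reactant at its lowest located minimum and given in electronic energy, in the gas phase, at B3LYP-D3(BJ)/def2-SVP.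

What happens to the barrier when the level changes and the structures stay put? With B3LYP-D3(BJ)/def2-SVP as the reference, M06-2X/def2-TZVP//B3LYP-D3(BJ)/def2-SVP gives a barrier, counted from the reactant at its lowest located minimum, that is 4.3 kcal/mol higher, in electronic energy in the gas phase. And at the remaining level? With B3LYP-D3(BJ)/def2-SVP as the reference, PBE0-D3(BJ)/def2-TZVP//B3LYP-D3(BJ)/def2-SVP moves the barrier, counted from the reactant at its lowest located minimum, by no more than 0.5 kcal/mol, in electronic energy in the gas phase: the two values count as about the same.

A shift still leaves a sceptic asking for the barriers themselves. What are they? With the saddle point and the minima on both sides kept as optimised at B3LYP-D3(BJ)/def2-SVP, the barrier in electronic energy above the reactant at its lowest located minimum in the gas phase comes to 10.7 kcal/mol at B3LYP-D3(BJ)/def2-SVP, 15.0 kcal/mol at M06-2X/def2-TZVP and 10.2 kcal/mol at PBE0-D3(BJ)/def2-TZVP.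

One more thing has to be known: what separates the two ends of the step? The calculation assigns the step a reaction energy that comes to -18.5 kcal/mol between the reactant and the product, each at its lowest located minimum, in electronic energy at B3LYP-D3(BJ)/def2-SVP in the gas phase. Next comes a reaction energy that comes to -21.2 kcal/mol between the reactant and the product, each at its lowest located minimum, in electronic energy at M06-2X/def2-TZVP//B3LYP-D3(BJ)/def2-SVP in the gas phase. The third entry is a reaction energy that comes to -19.4 kcal/mol between the reactant and the product, each at its lowest located minimum, in electronic energy at PBE0-D3(BJ)/def2-TZVP//B3LYP-D3(BJ)/def2-SVP in the gas phase.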